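Question: for the oxygen transfer from `CC(=O)OO` to `C/C=C\Cl`, how does the calculated barrier depend on the level of theory at which the energy is evaluated?

Start with the structures as drawn, `C/[CH:3]=[CH:1]\Cl.C[C:6](=[O:4])[O:10][OH:8]>>C[C@H:3]1[C@@H:1](Cl)[O:8]1.C[C:6]([OH:4])=[O:10]`. In the alkene `C/[CH:3]=[CH:1]\Cl`, C3 carries a methyl group and C1 carries a chlorine atom, and the two groups stand on the same side of the double bond. In the peracid `C[C:6](=[O:4])[O:10][OH:8]`, the carbonyl carbon C6 bears a methyl group, the doubly bonded O4 and the singly bonded O10. O10 is joined to O8, and O8 holds H8.

The products tell which bonds must change. O8 ends up in a three-membered ring with C3 and C1, so C3-O8 forms and C1-O8 forms, while C3-C1 drops to a single bond. O8 leaves the peracid: O8-O10 breaks and O8-H8 breaks. The former H8 is found on O4 in `C[C:6]([OH:4])=[O:10]`, so H8-O4 forms. Within the acid, O10-C6 rises to a double bond and C6-O4 drops to a single bond.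

The saddle point and the minima on both sides were optimised at B3LYP-D3(BJ)/def2-SVP; every other level is a single point on those geometries. A word on conventions is needed here: unless something else is named, an energy here is an electronic energy at B3LYP-D3(BJ)/def2-SVP in the gas phase, and a barrier is counted from the separated molecules.

What does the dispersion term do to the barrier? What does each of the other levels do to it, and how high does it then stand?

For the dispersion term, at B3LYP-D3(BJ)/def2-SVP, in electronic energy, the D3(BJ) dispersion term lowers the barrier, counted from the separated molecules, by 3.7 kcal/mol. Next comes a level with another functional and another basis set: set against B3LYP-D3(BJ)/def2-SVP, M06-2X/6-311+G(d,p)//B3LYP-D3(BJ)/def2-SVP raises the barrier, counted from the separated molecules, by 13.3 kcal/mol, both in electronic energy in the gas phase. Then the two levels of the remaining family, beginning with the one that keeps the basis set of the geometry: set against B3LYP-D3(BJ)/def2-SVP, ωB97X-D/def2-SVP//B3LYP-D3(BJ)/def2-SVP raises the barrier, counted from the separated molecules, by 10.6 kcal/mol, both in electronic energy in the gas phase. For its relative, set against B3LYP-D3(BJ)/def2-SVP, ωB97M-V/def2-TZVP//B3LYP-D3(BJ)/def2-SVP raises the barrier, counted from the separated molecules, by 11.7 kcal/mol, both in electronic energy in the gas phase.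

Now the barriers themselves: the barrier in electronic energy above the separated molecules in the gas phase, always with the saddle point and the minima on both sides as optimised at B3LYP-D3(BJ)/def2-SVP, comes to 14.6 kcal/mol at B3LYP-D3(BJ)/def2-SVP, 18.3 kcal/mol at B3LYP/def2-SVP, 27.9 kcal/mol at M06-2X/6-311+G(d,p), 26.2 kcal/mol at ωB97M-V/def2-TZVP and 25.2 kcal/mol at ωB97X-D/def2-SVP.

The reaction energies remain. On its own geometries the calculation yields a -48.9 kcal/mol reaction energy in electronic energy between the separate, relaxed molecules of the two sides at B3LYP-D3(BJ)/def2-SVP in the gas phase. Leaving the dispersion term out gives a -48.9 kcal/mol reaction energy in electronic energy between the separate, relaxed molecules of the two sides at B3LYP/def2-SVP//B3LYP-D3(BJ)/def2-SVP in the gas phase. The next single point returns a -55.7 kcal/mol reaction energy in electronic energy between the separate, relaxed molecules of the two sides at M06-2X/6-311+G(d,p)//B3LYP-D3(BJ)/def2-SVP in the gas phase. After it comes a -54.4 kcal/mol reaction energy in electronic energy between the separate, relaxed molecules of the two sides at ωB97X-D/def2-SVP//B3LYP-D3(BJ)/def2-SVP in the gas phase. The series closes with a -50.7 kcal/mol reaction energy in electronic energy between the separate, relaxed molecules of the two sides at ωB97M-V/def2-TZVP//B3LYP-D3(BJ)/def2-SVP in the gas phase.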